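Let us start with the ester on the board, `C[C:5](=[O:2])[O:8][CH2:6][CH2:1]c1cccc(C(F)(F)F)c1`. C5 is the carbonyl carbon: it carries a methyl group, O2 as its doubly bonded oxygen, and O8 as the oxygen of the ester link. O8 is joined to C6, a methylene carbon, and C6 is joined to C1. C1 carries H1, one further hydrogen and the benzene ring, and that ring has a trifluoromethyl group in the meta position.

Now we write out the step as drawn: `C[C:5](=[O:2])[O:8][CH2:6][CH2:1]c1cccc(C(F)(F)F)c1>>C[C:5]([OH:2])=[O:8].FC(F)(F)c1cccc([CH:1]=[CH2:6])c1`. As drawn, from left to right, this step is an ester pyrolysis (syn elimination of an acid from a carboxylic or carbonic ester).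

Reading across the arrow, we see that H1-O2 forms, while H1-C1 and C6-O8 break. C1-C6 rises to a double bond, O8-C5 rises to a double bond, and C5-O2 drops to a single bond. At the saddle point, the reacting atoms form a ring of six atoms. We take that saddle point and the minima on both sides as optimised at B3LYP-D3(BJ)/def2-SVP in the gas phase, and every other level here is a single point on those structures.

So we have two questions for the board. How high is the saddle point at the level of the optimisation? And what does each other level give on those structures, for the barrier and for the reaction energy?

Barriers are counted from the reactant at its lowest located minimum; unless something else is named they are given in electronic energy, in the gas phase, at B3LYP-D3(BJ)/def2-SVP. Our starting entry is a 45.9 kcal/mol barrier in electronic energy above the reactant at its lowest located minimum at B3LYP-D3(BJ)/def2-SVP in the gas phase. Beside it we write a reaction energy of 19.8 kcal/mol in electronic energy between the separate, relaxed molecules of the two sides at B3LYP-D3(BJ)/def2-SVP in the gas phase.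

Now we change the basis set and keep everything else, and the board gets a 49.2 kcal/mol barrier in electronic energy above the reactant at its lowest located minimum at B3LYP-D3(BJ)/6-31G(d)//B3LYP-D3(BJ)/def2-SVP in the gas phase. From B3LYP-D3(BJ)/def2-SVP to B3LYP-D3(BJ)/6-31G(d)//B3LYP-D3(BJ)/def2-SVP the barrier, counted from the reactant at its lowest located minimum, rises by 3.3 kcal/mol; both barriers are in electronic energy in the gas phase. The two ends of the path now stand apart by a reaction energy of 23.1 kcal/mol in electronic energy between the separate, relaxed molecules of the two sides at B3LYP-D3(BJ)/6-31G(d)//B3LYP-D3(BJ)/def2-SVP in the gas phase.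

Three further levels remain, and we take them one name after another. The next column holds a 50.5 kcal/mol barrier in electronic energy above the reactant at its lowest located minimum at M06-2X/def2-TZVP//B3LYP-D3(BJ)/def2-SVP in the gas phase. From B3LYP-D3(BJ)/def2-SVP to M06-2X/def2-TZVP//B3LYP-D3(BJ)/def2-SVP the barrier, counted from the reactant at its lowest located minimum, rises by 4.6 kcal/mol; both barriers are in electronic energy in the gas phase. Underneath we note a reaction energy of 16.6 kcal/mol in electronic energy between the separate, relaxed molecules of the two sides at M06-2X/def2-TZVP//B3LYP-D3(BJ)/def2-SVP in the gas phase.

The following column opens with a 49.6 kcal/mol barrier in electronic energy above the reactant at its lowest located minimum at ωB97M-V/def2-TZVP//B3LYP-D3(BJ)/def2-SVP in the gas phase. From B3LYP-D3(BJ)/def2-SVP to ωB97M-V/def2-TZVP//B3LYP-D3(BJ)/def2-SVP the barrier, counted from the reactant at its lowest located minimum, rises by 3.7 kcal/mol; both barriers are in electronic energy in the gas phase. Its second entry is a reaction energy of 17.1 kcal/mol in electronic energy between the separate, relaxed molecules of the two sides at ωB97M-V/def2-TZVP//B3LYP-D3(BJ)/def2-SVP in the gas phase.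

The final column, on the same structures again, starts with a 49.9 kcal/mol barrier in electronic energy above the reactant at its lowest located minimum at ωB97X-D/6-311+G(d,p)//B3LYP-D3(BJ)/def2-SVP in the gas phase. From B3LYP-D3(BJ)/def2-SVP to ωB97X-D/6-311+G(d,p)//B3LYP-D3(BJ)/def2-SVP the barrier, counted from the reactant at its lowest located minimum, rises by 4.0 kcal/mol; both barriers are in electronic energy in the gas phase. We close that column with a reaction energy of 17.0 kcal/mol in electronic energy between the separate, relaxed molecules of the two sides at ωB97X-D/6-311+G(d,p)//B3LYP-D3(BJ)/def2-SVP in the gas phase.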